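I start with what the forecaster could see. It had the structures, the bonds that change, the level and the medium. It had no number from the calculation. I write the reaction down as it stood in front of it: `C/[CH:4]=[CH:2]\N.C[CH:1]1O[CH:5]1[CH3:3]>>C[CH2:4][CH:2](N)[CH:1](C)O[CH:5]=[CH2:3]`. Partner A is `C[CH:1]1O[CH:5]1[CH3:3]`, which bears C1, C3, C5 and H3, and partner B is `C/[CH:4]=[CH:2]\N`, which bears C2 and C4.

I read partner A. C1 and C5 are joined in a three-membered ring with the oxygen. C1 bears a methyl group. C5 bears C3, a methyl carbon, and H3 is one of the hydrogens on C3.

I read partner B. C2 and C4 share a double bond. C2 bears the amino group and C4 bears a methyl group.

Now I compare with the product. C1-C2 forms. H3-C4 forms. C3-H3 breaks. C5-C1 breaks. That makes two bonds formed and two broken. C5-C3 rises to a double bond and C2-C4 drops to a single bond. The oxygen stays bound to both C1 and C5. At the transition state the reacting atoms form a ring of six atoms.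

Now I follow the forecaster. The forecaster reasoned that the step would be a concerted group transfer through that ring. It thought a breaking carbon-carbon bond would be a costly thing to stretch. It argued that the two partners would be poorly matched. It judged that the barrier would stand above typical pericyclic values. For the new carbon-carbon bond it expected a long contact at the saddle point, since that bond would be only partly made. For the hydrogen it expected more progress, since C4 should pull it across. It pictured H3-C4 as somewhat longer than a full bond. The forecaster assumed that all four bonds would have made substantial but incomplete progress. It reasoned that the ring opening would be partly offset by the high intrinsic cost. It concluded that the saddle point would be central.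

Now the calculation, with geometry before energy. The saddle point carries a single imaginary frequency of 648i cm-1. What moves in that mode? Of the stretching of the four forming and breaking bonds in the imaginary mode, C3-H3 makes up 47%, and of the stretching of the four forming and breaking bonds in the imaginary mode, C5-C1 makes up 24%.

I start with the hydrogen arriving at C4. The optimised structure has H3-C4 at 1.19 Å at the transition state. The forecast of 1.35 Å for H3-C4 is 0.16 Å longer than the calculated value.

I turn to the new carbon-carbon contact. In the calculation the saddle point has C1-C2 at 2.43 Å. The forecast of 2.20 Å for C1-C2 is 0.23 Å shorter than the calculated value.

I check the two bonds that break. C3-H3 goes from C3-H3 at 1.10 Å at the reactant end of the path to C3-H3 at 1.70 Å at the transition state. C5-C1 goes from C5-C1 at 1.47 Å at the reactant end of the path to C5-C1 at 1.78 Å at the transition state.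

Distances alone are one view, and I want bond orders as well. By bond order is meant the Wiberg bond order in the IAO basis, by charge the IAO charge. The forming bonds show an H3-C4 bond order of 0.70 at the transition state and a C1-C2 bond order of 0.31. For the breaking bonds, the bond order of C5-C1 at the transition state, 0.53, is larger than that of C3-H3, 0.21.

How far has each bond come? H3-C4 has made 74% of its change in bond order at the transition state, and C1-C2 has made 32% of its change in bond order. On the breaking side, C3-H3 has made 78% of its change in bond order, and C5-C1 has made 46% of its change in bond order. Now the sequence: along the path C3-H3 changes before C1-C2. I look at the path as a whole, and along the path the bonds change in one stage. On average the four forming and breaking bonds stand at 57% of their change in bond order at the transition state. Where does that put the saddle point? The blind forecast that the transition state would be central holds: the saddle point is central.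

What about charge between the partners? Partner B has given up 0.12 e of charge at the transition state, and partner A has taken up 0.12 e of charge at the transition state. The frontier orbitals are the next thing I check. The gap from the HOMO of partner A to the LUMO of partner B at B3LYP-D3(BJ)/def2-SVP, 8.5 eV, is larger than the gap from the HOMO of partner B to the LUMO of partner A at B3LYP-D3(BJ)/def2-SVP, 7.1 eV.

Now I need energies. Energies are given in electronic energy at B3LYP-D3(BJ)/def2-SVP in the gas phase, unless something else is named, and a barrier is counted from the complex of the two partners. For the whole step I get a reaction energy of -16.9 kcal/mol in electronic energy between the minima at the two ends of the path at B3LYP-D3(BJ)/def2-SVP in the gas phase. What does it cost to bend the partners into shape? The electronic distortion energy of partner A at B3LYP-D3(BJ)/def2-SVP in the gas phase, 88.4 kcal/mol, is larger than that of partner B, 18.4 kcal/mol. The bent partners then meet with an electronic interaction energy of -46.8 kcal/mol between the two distorted partners at the transition state at B3LYP-D3(BJ)/def2-SVP in the gas phase.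

Then the barrier itself, in three numbers. One is a barrier in electronic energy above the complex of the two partners at M06-2X/def2-TZVP//B3LYP-D3(BJ)/def2-SVP in the gas phase that comes to 72.0 kcal/mol. Another is a barrier in electronic energy above the complex of the two partners at ωB97M-V/def2-TZVP//B3LYP-D3(BJ)/def2-SVP in the gas phase that comes to 73.5 kcal/mol. Last comes a barrier in electronic energy above the complex of the two partners at B3LYP-D3(BJ)/def2-SVP in the gas phase that comes to 64.5 kcal/mol. The blind forecast of 58.0 kcal/mol for the barrier in electronic energy above the complex of the two partners at B3LYP-D3(BJ)/def2-SVP in the gas phase lies 6.5 kcal/mol under the calculated value.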